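We have a four-membered ring on the board, `C[Si](C)(C)[C@H:5]1[C:2](=O)[CH:7]=[C:6]1C1CC1`, and we begin by reading off its groups. C5 carries the trimethylsilyl group and one hydrogen. C6 carries the cyclopropyl group, C7 carries one hydrogen, and C2 is the carbonyl carbon, bonded to both C5 and C7. Now we write out the whole step: `C[Si](C)(C)[C@H:5]1[C:2](=O)[CH:7]=[C:6]1C1CC1>>C[Si](C)(C)/[CH:5]=[C:6](/C1CC1)[CH:7]=[C:2]=O`. C2-C5 breaks, C2-C7 rises to a double bond, C6-C5 rises to a double bond, and C7-C6 drops to a single bond.

The step drawn here, read from left to right, is an electrocyclic ring opening of a cyclobutenone to a vinylketene.

What should we anticipate from these structures alone? The forecaster expected the silyl group on C5 to rotate inward and lower the barrier. The forecaster reasoned that the cyclopropyl group on C6 should stabilise the transition state and the open product. The forecaster argued that the carbonyl at C2 should make C2-C5 the weakest bond of the ring. For the balance of the step, opening the four-membered ring should release energy. Trading a normal ketone for a ketene should cost energy. The forecaster concluded that the open vinylketene should lie above the closed isomer, with conjugation pulling it down somewhat.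

Before we write any energy on the board, we fix our convention: energies are given in electronic energy at ωB97M-V/def2-TZVP//B3LYP-D3(BJ)/def2-SVP in the gas phase, unless something else is named, and a barrier is counted from the reactant at its lowest located minimum. For the climb to the saddle point, the calculation has a barrier in electronic energy above the reactant at its lowest located minimum at ωB97M-V/def2-TZVP//B3LYP-D3(BJ)/def2-SVP in the gas phase that comes to 23.7 kcal/mol. The blind forecast of 25.0 kcal/mol for the barrier in electronic energy above the reactant at its lowest located minimum at ωB97M-V/def2-TZVP//B3LYP-D3(BJ)/def2-SVP in the gas phase lies 1.3 kcal/mol over the calculated value and counts as a hit.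

Let us now move away from the bare electronic energy. Zero-point energy is the vibrational energy that a molecule retains in its lowest vibrational state. With that term included, we write down a barrier in electronic energy with zero-point energy above the reactant at its lowest located minimum at ωB97M-V/def2-TZVP//B3LYP-D3(BJ)/def2-SVP in the gas phase that comes to 22.1 kcal/mol. Going from electronic energy to electronic energy with zero-point energy at B3LYP-D3(BJ)/def2-SVP in the gas phase lowers the barrier, counted from the reactant at its lowest located minimum, by 1.6 kcal/mol.

Enthalpy comes next, and here we have a barrier in enthalpy above the reactant at its lowest located minimum at ωB97M-V/def2-TZVP//B3LYP-D3(BJ)/def2-SVP in the gas phase that comes to 22.2 kcal/mol. Going from electronic energy to enthalpy at B3LYP-D3(BJ)/def2-SVP in the gas phase lowers the barrier, counted from the reactant at its lowest located minimum, by 1.5 kcal/mol.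

Then we take the harmonic free energy, which brings a barrier in free energy (harmonic, 1 atm) above the reactant at its lowest located minimum at ωB97M-V/def2-TZVP//B3LYP-D3(BJ)/def2-SVP in the gas phase that comes to 21.8 kcal/mol. Going from electronic energy to free energy (harmonic, 1 atm) at B3LYP-D3(BJ)/def2-SVP in the gas phase lowers the barrier, counted from the reactant at its lowest located minimum, by 2.0 kcal/mol. Treating the low modes differently, we arrive at a barrier in free energy (low modes after Grimme, 1 atm) above the reactant at its lowest located minimum at ωB97M-V/def2-TZVP//B3LYP-D3(BJ)/def2-SVP in the gas phase that comes to 22.1 kcal/mol. Going from electronic energy to free energy (low modes after Grimme, 1 atm) at B3LYP-D3(BJ)/def2-SVP in the gas phase lowers the barrier, counted from the reactant at its lowest located minimum, by 1.6 kcal/mol.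

The standard state is the last thing we vary. The harmonic treatment at this standard state has a barrier in free energy (harmonic, 1 M) above the reactant at its lowest located minimum at ωB97M-V/def2-TZVP//B3LYP-D3(BJ)/def2-SVP in the gas phase that comes to 21.8 kcal/mol. The low-mode treatment gives us a barrier in free energy (low modes after Grimme, 1 M) above the reactant at its lowest located minimum at ωB97M-V/def2-TZVP//B3LYP-D3(BJ)/def2-SVP in the gas phase that comes to 22.1 kcal/mol.

Now we keep the geometries and change the method: the barrier in electronic energy above the reactant at its lowest located minimum in the gas phase, always with the saddle point and the minima on both sides as optimised at B3LYP-D3(BJ)/def2-SVP, comes to 21.9 kcal/mol at B3LYP-D3(BJ)/def2-SVP, 21.6 kcal/mol at B3LYP/6-31G(d), 25.3 kcal/mol at M06-2X/6-31G(d), 26.5 kcal/mol at ωB97X-D/6-311+G(d,p) and 23.7 kcal/mol at ωB97M-V/def2-TZVP. We take the comparisons one at a time. Set against B3LYP-D3(BJ)/def2-SVP, B3LYP/6-31G(d)//B3LYP-D3(BJ)/def2-SVP moves the barrier, counted from the reactant at its lowest located minimum, by 0.3 kcal/mol, which counts as about the same, both in electronic energy in the gas phase. Next, set against B3LYP-D3(BJ)/def2-SVP, M06-2X/6-31G(d)//B3LYP-D3(BJ)/def2-SVP raises the barrier, counted from the reactant at its lowest located minimum, by 3.4 kcal/mol, both in electronic energy in the gas phase. Then, set against B3LYP-D3(BJ)/def2-SVP, ωB97X-D/6-311+G(d,p)//B3LYP-D3(BJ)/def2-SVP raises the barrier, counted from the reactant at its lowest located minimum, by 4.5 kcal/mol, both in electronic energy in the gas phase.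

That leaves the far side of the saddle point. The step has a reaction energy in electronic energy between the minima at the two ends of the path at ωB97M-V/def2-TZVP//B3LYP-D3(BJ)/def2-SVP in the gas phase that comes to 4.0 kcal/mol. It also shows a reaction energy in electronic energy between the minima at the two ends of the path at B3LYP-D3(BJ)/def2-SVP in the gas phase that comes to 2.3 kcal/mol. The opening carries a reaction energy in electronic energy between the separate, relaxed molecules of the two sides at ωB97M-V/def2-TZVP//B3LYP-D3(BJ)/def2-SVP in the gas phase that comes to 2.0 kcal/mol. The blind forecast of 4.0 kcal/mol for the reaction energy in electronic energy between the separate, relaxed molecules of the two sides at ωB97M-V/def2-TZVP//B3LYP-D3(BJ)/def2-SVP in the gas phase lies 2.0 kcal/mol over the calculated value and counts as a hit.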